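Groups on and next to the reacting atoms come first, read straight off the drawing: `N#CC[C:2]#[N+:7][S-:1].CC[CH:8]=[C:4](C)C>>CC[C@H:8]1[S:1][N:7]=[C:2](CC#N)[C:4]1(C)C`.

In the left-hand molecule the reacting part is a three-atom unit, C2, N7 and S1, with C2 triple-bonded to N7, a formal plus charge on N7 and a formal minus charge on S1. C2 carries one substituent, a methylene group, and that methylene carries a cyano group. The cyano group stands one atom away from C2 and has no label; it is drawn the same on both sides of the arrow. N7 has only C2 and S1 as neighbours, and S1 has only N7.

In the right-hand molecule the reacting part is the double bond between C4 and C8. C4 carries two methyl groups and no hydrogen. C8 carries one hydrogen and an ethyl group. That makes two carbon groups on C4 and one on C8.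

As drawn, from left to right, this step is a 1,3-dipolar cycloaddition of a nitrile sulfide to an alkene.

Now the account of the bonds. Two bonds form: C2-C4 and S1-C8. The drawn pairing joins the carbon end of the three-atom unit to the carbon with two methyl groups, and the sulfur end to the carbon with the ethyl group. No bond breaks outright. C2-N7, triple on the left, is a double bond on the right, and C4-C8 drops to a single bond. The formal charges on N7 and S1 are gone in the product.

The product holds a five-membered ring of one sulfur, one nitrogen and three carbons. Going round from C8, the ring atoms read S1, N7, C2, C4 and back to C8. In the product C4 has four carbon neighbours: its two methyl groups, C2 and C8. C8 keeps its hydrogen and its ethyl group, now beside S1 and C4, and it is drawn with a defined configuration. C2 keeps its methylene with the cyano group.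

The question now: how far have C2-C4 and S1-C8 come at the saddle point, and where does that stand among steps of this class?

How far a bond has come means the share that it has made of its change in Wiberg bond order between the path's two ends; energies are electronic, at B3LYP-D3(BJ)/def2-SVP, in the gas phase, counted from the complex of the two partners. The barrier comes to 13.0 kcal/mol, the reaction energy to -40.7 kcal/mol. At the saddle point C2-C4 measures 2.28 Å (bond order 0.26) and S1-C8 measures 2.86 Å (bond order 0.22). At the saddle point the two forming bonds have come 25% of their way on the mean; its class, 410 steps computed alike, has a median of 27%, with eight of ten from 22% to 32%: this step lies inside that span. Of these steps the half with a reaction energy of -33.6 kcal/mol or under has its saddle points at a median of 26%, the other half at 29%: in this class the bonds have come less far at the saddle points of the more downhill steps; this step is of the more downhill half. Three classes computed alike, in the order of their median reaction energies, each with that median and with the median of how far the bonds have come at its saddle points: this step's own class, 410 steps: -33.6 kcal/mol, 27%; 36 steps of the kind a transfer of two hydrogens from an amine borane to an imine: -19.1 kcal/mol, 38%; 54 steps of the kind an ester pyrolysis (syn elimination of an acid from a carboxylic or carbonic ester): +9.6 kcal/mol, 53%. In this step's class the bonds have come within 5 points of the class's median in eight of ten or more of the steps: so much to allow for on a next step of the class; less far the more downhill that next step is. This step's reaction energy is better taken from ωB97M-V/def2-TZVP, which on the same geometries gives -51.2 kcal/mol. At ωB97M-V/def2-TZVP the median reaction energy for this step's class would be about -44 kcal/mol in place of -33.6 kcal/mol.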